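What is the barrier of this one-molecule step at two levels of theory, where does it lie among the steps of its class, and what allowance does that give for a next step of the class?

In `C=[CH:5][C@@H:6](O)[CH2:8][N:3](C)C>>O[CH:6]=[CH2:8].C=[CH:5][N:3](C)C`, a hydroxyl group and a hydrogen sit on C6, which stands between C5, the substituted carbon of a vinyl group, and the methylene carbon C8, and C8 carries the dimethylamino nitrogen N3. The bonds that change in this step: a carbon-nitrogen bond forms, a carbon-carbon bond breaks, a carbon-nitrogen bond breaks and a carbon-carbon single bond becomes a double bond; the members of its class, steps that start from one molecule, drawn from two public data sets and recomputed here, share this pattern. Membership goes by the changing bonds and by which of them share an atom, not by what else the molecule bears; the largest member has 10 non-hydrogen atoms.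

The reactant `C=[CH:5][C@@H:6](O)[CH2:8][N:3](C)C` is a secondary allylic alcohol and a tertiary amine in one molecule, with C6 drawn as a stereocentre. Between the labelled atoms, N3-C5 forms, C6-C5 breaks, C8-N3 breaks, and C6-C8 rises to a double bond. At the saddle point, N3, C5, C6 and C8 make up a ring of four atoms. One molecule gives two: in the enol `[CH2:8]=[CH:6]O`, C6 bears the hydroxyl group, one hydrogen and the new double bond to the methylene carbon C8, and it is a stereocentre no more; in the enamine `C=[CH:5][N:3](C)C`, the vinyl carbon C5 now bears N3 with its two methyl groups.

Gas phase, electronic energies, barriers from the minimum at the reactant end of the path; the geometries come from B3LYP-D3(BJ)/def2-SVP. This step's barrier reads 78.6 kcal/mol at B3LYP-D3(BJ)/def2-SVP and 79.7 kcal/mol at ωB97M-V/def2-TZVP, a move by +1.1 kcal/mol. Of its class 419 steps are computed alike: for them that move has a median of +3.8 kcal/mol, and eight of ten lie between +0.7 kcal/mol and +7.7 kcal/mol: this step lies inside that span. A median move of +3.8 kcal/mol is less than the scatter around it: the allowance counts for more than the median; the barrier at ωB97M-V/def2-TZVP of a next step computed alike is estimated by its barrier at B3LYP-D3(BJ)/def2-SVP with the class's median added, give or take 3.9 kcal/mol: eight of ten or more of the counted steps lay inside. For this step the sum of 78.6 kcal/mol and the median is 82.4 kcal/mol; the barrier at ωB97M-V/def2-TZVP is 79.7 kcal/mol, 2.7 kcal/mol away, within the allowance; without the median the distance is 1.1 kcal/mol; for this one step adding the median widens the miss. The 419 steps counted include this step.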